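The only difference is one group. In the cyclopropyl member the reactant is `[SiH2-][SH+]C1(C2CC2)CC1`; in the tert-butyl member it is `CC(C)(C)C1([SH+][SiH2-])CC1`. Each has a three-membered ring, and one ring carbon holds sulfur. That same carbon holds the varied group: a cyclopropyl group in one member, a tert-butyl group in the other. All the rest is identical.

Now the reacting atoms. I write the step out for the cyclopropyl member: `C1CC1C1([S@@H+:5][SiH2-:6])CC1>>C1CC1C1([S:5][SiH3:6])CC1`. S5 carries a formal plus charge and Si6 a formal minus charge, and the two are bonded to each other. H5 sits on S5 and moves over to Si6. Si6-H5 forms. S5-H5 breaks. The tert-butyl member does the identical thing on the identical atoms.

Where does the change sit, then? The ring carbon bonded to S5 keeps all its bonds. The varied group hangs on that carbon. I settle it this way: the group stands on a neighbour of a reacting atom.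

Does a group in that position reach the barrier at all? In which direction, and by how much? What happens at the transition state? Does the end of the step move too? I hold these open and take them in turn.

I need energies now. Unless the sentence names something else, read every energy as electronic energy at ωB97M-V/def2-TZVP on geometries from B3LYP-D3(BJ)/def2-SVP in the gas phase and every barrier as measured from the reactant at its lowest located minimum. I start with the barrier. Going from the tert-butyl member to the cyclopropyl member lowers the barrier in electronic energy above the reactant at its lowest located minimum at ωB97M-V/def2-TZVP//B3LYP-D3(BJ)/def2-SVP in the gas phase by 1.3 kcal/mol, from 21.8 kcal/mol to 20.5 kcal/mol.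

Next I look at each transition state. Charges are IAO charges and bond orders are Wiberg bond orders in the IAO basis, at B3LYP-D3(BJ)/def2-SVP. The group stands next to S5. The bond to ask about now is S5-H5, and then Si6-H5. How far has each come against the other, member by member? Si6-H5 and S5-H5 are about equally far along at the transition state of the tert-butyl member. Si6-H5 and S5-H5 are about equally far along at the transition state of the cyclopropyl member. Do these bonds separate the two members, and what of the charges on Si6, S5 and H5? The two members are about the same in the share of its change in bond order that Si6-H5 has made, the share of its change in bond order that S5-H5 has made, the charge on Si6, the charge on S5 and the charge on H5, all at the transition state. And the position on the path? The transition state is central in both members.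

Now the end of the step. The cyclopropyl member ends as `[SiH3]SC1(C2CC2)CC1` and the tert-butyl member as `CC(C)(C)C1(S[SiH3])CC1`. Both are neutral as drawn, with silicon holding three hydrogens. How do the two reaction energies stand? The reaction energy in electronic energy between the reactant and the product, each at its lowest located minimum at ωB97M-V/def2-TZVP//B3LYP-D3(BJ)/def2-SVP in the gas phase for the cyclopropyl member, -44.7 kcal/mol, is lower than that for the tert-butyl member, -43.4 kcal/mol.

One check remains on the pair of barriers: the barrier in electronic energy above the reactant at its lowest located minimum at B3LYP-D3(BJ)/def2-SVP in the gas phase for the tert-butyl member, 17.5 kcal/mol, is higher than that for the cyclopropyl member, 16.1 kcal/mol.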